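`C[C:5](=[O:4])[O:8][C@H:1](C(F)(F)F)[CH2:9]C=O`

A: On C1 sit the trifluoromethyl group and the ester oxygen O8; on the neighbouring C9 sit H9 and the aldehyde group. O8 leads on to C5, which bears the carbonyl oxygen O4 and a methyl group.

B: Draw the step, then.

A: `C[C:5](=[O:4])[O:8][C@H:1](C(F)(F)F)[CH2:9]C=O>>C[C:5]([OH:4])=[O:8].O=C/[CH:9]=[CH:1]/C(F)(F)F`

B: So H9-O4 forms; H9-C9 and C1-O8 break. C9-C1 rises to a double bond, C5-O4 drops to a single bond and O8-C5 rises to a double bond.

A: As drawn, from left to right, this step is an ester pyrolysis (syn elimination of an acid from a carboxylic or carbonic ester).

B: What would one expect from these structures alone?

A: The forecaster pictured a ring of O4, C5, O8, C1, C9 and H9, and it reasoned that hydrogen transfer and carbon-oxygen cleavage would be coupled in a single stage. The forecaster reasoned that the aldehyde group next to H9 would make it acidic. So H9-C9 should give way before H9-O4 forms. The forecaster argued that the trifluoromethyl group on C1 would oppose positive character at C1 as O8 departs. So C1-O8 should stay relatively intact, and the proton should already be largely moved toward O4. The forecaster concluded that with one bond advanced and another lagging the transition state would be central. The forecaster reasoned that the electrons around the ring must reorganise at once, and it expected that to set the barrier.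

B: Then let us walk the path. What are the terms?

A: Unless the sentence names something else, read every energy as electronic energy at B3LYP-D3(BJ)/def2-SVP in the gas phase and every barrier as measured from the minimum at the reactant end of the path. Charges are IAO charges and bond orders are Wiberg bond orders in the IAO basis.

B: Take H9 between C9 and O4, with C1-O8 beside it.

A: At 24% of the stretch of the path in which the bonds change, the electronic energy at B3LYP-D3(BJ)/def2-SVP in the gas phase is 23.5 kcal/mol above the minimum at the reactant end of the path, with H9-O4 at 1.47 Å (bond order 0.18), H9-C9 at 1.17 Å (0.67), C1-O8 at 1.63 Å (0.78).

B: Where does the transition state lie?

A: 38% of the stretch of the path in which the bonds change lies before the transition state. The blind forecast that the transition state would be central does not hold: judged by how far the bond changes have come, the transition state is late.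

B: Do the bonds change together or one after the other?

A: H9-C9 is half changed at 31% of the stretch of the path in which the bonds change; H9-O4 is half changed at 32% of that stretch; C1-O8 is half changed at 43% of that stretch. The blind forecast that H9-C9 would change before H9-O4 along the path stays open: the calculation does not settle it.

B: What of C1-O8 at the transition state?

A: At the transition state, H9-C9 is further along than C1-O8.

B: How many stages does the path have?

A: The blind forecast that the path would run in one stage holds: the path has a single stage.

B: How high is the top of the climb?

A: In the calculation the path has a barrier that comes to 37.8 kcal/mol in electronic energy above the minimum at the reactant end of the path at ωB97M-V/def2-TZVP//B3LYP-D3(BJ)/def2-SVP in the gas phase. Beside it stands a barrier that comes to 34.7 kcal/mol in electronic energy above the minimum at the reactant end of the path at B3LYP-D3(BJ)/def2-SVP in the gas phase. The blind forecast of 46.0 kcal/mol for the barrier in electronic energy above the minimum at the reactant end of the path at B3LYP-D3(BJ)/def2-SVP in the gas phase proved 11.3 kcal/mol too high.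

B: Now look at H9-C9 and C1-O8 once more, on the far side of the top.

A: At 99% of the stretch of the path in which the bonds change, the electronic energy at B3LYP-D3(BJ)/def2-SVP in the gas phase is 19.5 kcal/mol above the minimum at the reactant end of the path, with H9-O4 at 0.98 Å (bond order 0.79), H9-C9 at 2.01 Å (0.04), C1-O8 at 2.27 Å (0.09). From the point at 99% of that stretch the energy has 11.4 kcal/mol yet to fall to the minimum at the product end of the path. The calculation gives a reaction energy of 8.1 kcal/mol in electronic energy between the minima at the two ends of the path at B3LYP-D3(BJ)/def2-SVP in the gas phase.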